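`C[C:7]([CH:8]=[CH2:3])=[CH2:1].C[CH:5]=[S:6]>>C[C:7]1=[CH:8][CH2:3][S:6][C@H:5](C)[CH2:1]1`

`C[C:7]([CH:8]=[CH2:3])=[CH2:1].c1ccc([CH:5]=[S:6])cc1>>C[C:7]1=[CH:8][CH2:3][S:6][C@H:5](c2ccccc2)[CH2:1]1`

Each of the two reactions drawn here, read from left to right, is a hetero-Diels-Alder reaction of a diene with a thiocarbonyl compound.

One swap separates the two: the group on C5 is a methyl group in the methyl member and a phenyl ring in the phenyl member. Everything else in the drawings is shared. The diene is a four-carbon chain, C1, C7, C8, C3, with double bonds at C1-C7 and C8-C3 and its own methyl group on C7. The partner is a thioaldehyde: C5 is double-bonded to S6 and carries one hydrogen and the varied group. Two bonds form in each reaction, C1-C5 and C3-S6. No bond breaks outright. C1-C7, C8-C3 and C5-S6 each drop to a single bond, and C7-C8 rises to a double bond. Note for later: the varied group sits directly on C5, an atom that gains a bond, which puts it on a reacting atom, at the thioaldehyde end of the new C1-C5 bond. Each product is a six-membered ring of S6, C3, C8, C7, C1 and C5, with one sulfur and five carbons. In it, C5 is a stereocentre, drawn as one configuration.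

The zero of both barriers is the separated molecules; which barrier is the lower is said only for gaps over 1.0 kcal/mol; one set of geometries, from B3LYP-D3(BJ)/def2-SVP, serves both kinds of energy, and the harmonic frequencies come from there too; the numbers compared are barriers at B3LYP-D3(BJ)/def2-SVP in the gas phase; for the free energies every molecule counts as an ideal gas at 1 atm and 298.15 K; two freely moving molecules have become one body at the saddle point, which trades translation and rotation for vibration, and the free energy counts this trade where the electronic energy does not.

In electronic energy one finds a barrier of 4.6 kcal/mol for the methyl member and of 3.1 kcal/mol for the phenyl member: the two lie 1.5 kcal/mol apart, and the phenyl member has the lower barrier.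

The barriers in free energy are 18.5 kcal/mol for the methyl member and 16.8 kcal/mol for the phenyl member: the phenyl member has the lower barrier, by 1.7 kcal/mol.

With the change of the kind of energy the methyl member's barrier moves by +13.9 kcal/mol and the phenyl member's by +13.7 kcal/mol; with its sign, as the phenyl member's barrier less the methyl member's, the gap reads -1.5 kcal/mol and then -1.7 kcal/mol: a move of 0.2 kcal/mol.

Taking the counted pairs of the class together, 80 pairs of 107 reactions, 14.8 kcal/mol is the median size of a barrier's move and 0.2 kcal/mol that of a gap's; eight of ten gaps move by 0.6 kcal/mol or less; 57 of the pairs have a gap that is called in electronic energy: in free energy the order is kept in 54 of these, turned round in none and too close to call in 3; the class's count takes in this pair too.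

If a further pair of this class is in question, take the gap in electronic energy as the estimate of the gap in free energy, usually to within 0.6 kcal/mol; a single barrier is another matter: its median move, 14.8 kcal/mol, is at least twice the gap's, 0.2 kcal/mol; the 0.6 kcal/mol comes from the spread of the gaps' moves and says nothing of the error of the harmonic treatment.

The gap of this pair moves by 0.2 kcal/mol, which lies within the 0.6 kcal/mol that covers eight cases of ten; and the order stands: the lower barrier is the phenyl member's in electronic energy and in free energy.

How often such an estimate holds was counted on some computed cases of the class; for further cases it may hold less often.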